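Read from the structures as drawn, each carbon that reacts already carries a group. In one reactant, `O=C[C:4]#[N+:9][S-:3]`, a formyl group sits on C4, its carbonyl carbon bonded directly to that atom. C4 is triple-bonded to N9, and N9 is bonded to S3, the end of the chain. N9 carries a formal positive charge and S3 a formal negative one, and neither atom bears a substituent. In the other reactant, `COC(=O)[C:6]#[C:8]C(F)(F)F`, C6 and C8 are the two ends of a carbon-carbon triple bond. A methyl ester group sits on C6, attached through its carbonyl carbon, and a trifluoromethyl group sits on C8.

The two molecules join at both ends of the chain: C4-C6 forms between the formyl-bearing carbon and the ester-bearing carbon, and S3-C8 forms between the sulfur and the carbon with the trifluoromethyl group. C4-N9 and C6-C8, each drawn triple in its reactant, are drawn as ring bonds in the product. Every atom of both reactants is retained, and the formal charges on N9 and S3 are gone from the drawing.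

The product, `COC(=O)[c:6]1[c:4](C=O)[n:9][s:3][c:8]1C(F)(F)F`, is an isothiazole, a five-membered ring of one sulfur, one nitrogen and three carbons. Going round the ring from S3, the sequence is N9, C4, C6 and C8, and C8 closes back onto S3. The formyl group stays on C4, next to N9. The methyl ester group stays on C6, between the other two substituted ring carbons. The trifluoromethyl group stays on C8, next to S3. All three ring carbons therefore carry a group, and those groups occupy adjacent positions.

39 reactions that we have computed ourselves make up a card of this reaction's class: each, as drawn, a 1,3-dipolar cycloaddition of a nitrile sulfide to an alkyne, each with a path that joins its two ends; all of them pair a nitrile sulfide with an internal alkyne, and vary in the group on the nitrile sulfide's carbon and in the group on the beta carbon of the alkynoate. A barrier counts from the separated molecules; all energies are electronic, at ωB97M-V/def2-TZVP//B3LYP-D3(BJ)/def2-SVP in the gas phase. From 2.6 kcal/mol to 9.3 kcal/mol run the middle eight tenths of the card's barriers; the median of all is 5.6 kcal/mol. With each member left out in turn, the median of the others misses its barrier by 2.5 kcal/mol on the mean and comes within two kcal/mol for 44% of them. The card's estimate for this reaction, made without it, comes to 5.9 kcal/mol. Its calculated barrier is 3.0 kcal/mol. That lies inside the span of the card's middle eight tenths. The estimate is 2.9 kcal/mol too high; this miss is about as large as the card's mean error, 2.5 kcal/mol. At the saddle point, for C4-C6 eight of ten of the card's reactions have 2.30 Å to 2.51 Å, the card estimates 2.41 Å, and the calculation gives 2.42 Å; for S3-C8 eight of ten of the card's reactions have 2.61 Å to 2.88 Å, the card estimates 2.71 Å, and the calculation gives 2.70 Å. Judged by how far the bond changes have come, the transition state is early.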